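`C[C:9]([CH-:1][N+:3](c1cccnc1)=[CH2:5])=[C:6](C)[CH3:4]>>C/[C:9](=[CH:1]/[N:3](c1cccnc1)[CH3:5])[C:6](C)=[CH2:4]`

`CC[N+:3](=[CH2:5])[CH-:1][C:9](C)=[C:6](C)[CH3:4]>>CC[N:3]([CH3:5])/[CH:1]=[C:9](/C)[C:6](C)=[CH2:4]`

As drawn, from left to right, either reaction is a [1,6] shift of hydrogen from a methyl group, cis to the dipole on the far carbon of the vinyl group, to the methylene end of a vinyl azomethine ylide, giving an N-methyl-1-aminodiene.

The single change between the two structures is the group on N3: a 3-pyridyl group in the 3-pyridyl member, an ethyl group in the ethyl member. The 3-pyridyl group is a six-membered ring with one ring nitrogen; the ethyl group is a chain of two carbons. Each reactant carries a formal positive charge on N3 and a formal negative charge on C1. N3 is double-bonded to the methylene carbon C5 and singly bonded to C1; C1 is joined to C9, and C9 is double-bonded to C6. C9 and C6 each bear a methyl group, and C6 bears a further methyl group, C4. In both members H4-C5 forms and H4-C4 breaks. N3-C5 drops to a single bond, C9-C1 rises to a double bond, C6-C9 drops to a single bond and C4-C6 rises to a double bond. The changed group stands on N3, next to C5, the carbon that receives H4, and next to C1. No bond of the changed group itself is made or broken. Each product is a neutral diene running through C1, C9, C6 and C4, with N3 on C1 and with C5 now a methyl group on N3 beside the changed group.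

One set of geometries, from B3LYP-D3(BJ)/def2-SVP, serves both levels; the zero of both barriers is the reactant at its lowest located minimum; all barriers here are electronic energies in the gas phase; at 1.0 kcal/mol or less a gap counts as too close to call.

At B3LYP/def2-SVP one finds a barrier of 2.7 kcal/mol for the 3-pyridyl member and of 3.9 kcal/mol for the ethyl member; the gap is 1.2 kcal/mol, and the lower barrier is the 3-pyridyl member's.

The barriers at B3LYP-D3(BJ)/def2-SVP are 2.3 kcal/mol for the 3-pyridyl member and 3.4 kcal/mol for the ethyl member: the 3-pyridyl member has the lower barrier, by 1.1 kcal/mol.

Between B3LYP/def2-SVP and B3LYP-D3(BJ)/def2-SVP the two barriers move by -0.4 kcal/mol (the 3-pyridyl member) and -0.5 kcal/mol (the ethyl member); the gap, the ethyl member's barrier less the 3-pyridyl member's, goes from +1.2 kcal/mol to +1.1 kcal/mol: a move of 0.1 kcal/mol.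

Among 80 counted pairs that 81 reactions of the class form, the median size of a barrier's move is 1.1 kcal/mol, that of a gap's move 0.3 kcal/mol; 0.9 kcal/mol or less is the move of eight gaps in ten; of the 47 pairs whose gap is called at B3LYP/def2-SVP, the order at B3LYP-D3(BJ)/def2-SVP is the same in 39, the reverse in none and too close to call in 8; the class's count takes in this pair too.

When a further pair of the class is taken up, what the gap is at B3LYP/def2-SVP serves as the estimate at B3LYP-D3(BJ)/def2-SVP, and eight of ten stay within 0.9 kcal/mol of that; against a gap's 0.3 kcal/mol, a barrier's own median move is 1.1 kcal/mol: twice as much or more; none of these numbers says how accurate either level is.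

Worked on this pair: a move of 0.1 kcal/mol, within the allowance of 0.9 kcal/mol; the order of the two holds, with the 3-pyridyl member the lower at B3LYP/def2-SVP as at B3LYP-D3(BJ)/def2-SVP.

How often such an estimate holds was counted on some computed cases of the class; for further cases it may hold less often.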